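How high is the barrier of this step, and how far does the number differ from one level of theory to another?

Start with the bonds that have to be made in `O=[N+]([O-])/[CH:3]=[CH:6]/[CH:7]=[CH2:4].O=[N+]([O-])[C:5]#[C:8]C(F)(F)F>>O=[N+]([O-])[C@@H:3]1[CH:6]=[CH:7][CH2:4][C:5]([N+](=O)[O-])=[C:8]1C(F)(F)F`: C4-C5 and C3-C8, the two new bonds that join the molecules. Look at where they land. C4 is the methylene end of the four-carbon chain, and C3 is the other end, the carbon that bears a nitro group. On the second molecule, C5 bears a nitro group and C8 bears the trifluoromethyl group. C4 joins C5 and C3 joins C8, so a ring closes. Inside the chain, C4-C7 drops to a single bond and C6-C3 drops to a single bond, while C7-C6 rises to a double bond. C5-C8 is drawn triple on the left and double on the right. The product is a six-membered ring.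

As drawn, from left to right, this step is a Diels-Alder reaction with an alkyne as the dienophile.

At the saddle point, the reacting atoms form a ring of six atoms. That saddle point and the minima on both sides were optimised at B3LYP-D3(BJ)/def2-SVP in the gas phase, and this is the geometry's own level. Every other level here is a single point on those structures. So the questions are open. How high is the barrier at the geometry's own level? What does each of the other levels do to that number? And what reaction energy belongs to each level?

One convention before the numbers: unless something else is named, barriers are counted from the separated molecules and given in electronic energy, in the gas phase, at B3LYP-D3(BJ)/def2-SVP.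

Take the shifts before the barriers. With the functional kept and the basis set replaced, going from B3LYP-D3(BJ)/def2-SVP to B3LYP-D3(BJ)/def2-TZVP//B3LYP-D3(BJ)/def2-SVP, in electronic energy in the gas phase, raises the barrier, counted from the separated molecules, by 3.8 kcal/mol. With both the functional and the basis set replaced, going from B3LYP-D3(BJ)/def2-SVP to M06-2X/6-311+G(d,p)//B3LYP-D3(BJ)/def2-SVP, in electronic energy in the gas phase, raises the barrier, counted from the separated molecules, by 2.9 kcal/mol. The fourth level pairs that second functional with the basis set of the second level: going from B3LYP-D3(BJ)/def2-SVP to M06-2X/def2-TZVP//B3LYP-D3(BJ)/def2-SVP, in electronic energy in the gas phase, raises the barrier, counted from the separated molecules, by 5.7 kcal/mol.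

Now the barriers themselves, in that order of levels, as the calculation has them: keeping the structures of the saddle point and of the minima on both sides as B3LYP-D3(BJ)/def2-SVP gave them, the barrier in electronic energy above the separated molecules in the gas phase is 8.5 kcal/mol at B3LYP-D3(BJ)/def2-SVP, 12.3 kcal/mol at B3LYP-D3(BJ)/def2-TZVP, 11.4 kcal/mol at M06-2X/6-311+G(d,p) and 14.2 kcal/mol at M06-2X/def2-TZVP.

Each level also has its own energy for the whole step, from the two reactants to the ring. Starting from the reactants and ending at the product, the calculation reaches a reaction energy that comes to -81.5 kcal/mol in electronic energy between the separate, relaxed molecules of the two sides at B3LYP-D3(BJ)/def2-SVP in the gas phase. Next in the same order stands a reaction energy that comes to -71.6 kcal/mol in electronic energy between the separate, relaxed molecules of the two sides at B3LYP-D3(BJ)/def2-TZVP//B3LYP-D3(BJ)/def2-SVP in the gas phase. Then comes a reaction energy that comes to -82.0 kcal/mol in electronic energy between the separate, relaxed molecules of the two sides at M06-2X/6-311+G(d,p)//B3LYP-D3(BJ)/def2-SVP in the gas phase. The series closes with a reaction energy that comes to -77.9 kcal/mol in electronic energy between the separate, relaxed molecules of the two sides at M06-2X/def2-TZVP//B3LYP-D3(BJ)/def2-SVP in the gas phase.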